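How high is the barrier of this step, and how far does the number differ from one level of theory to another?

Let us begin with the drawing: `O=c1o[cH:3][cH:6][cH:2][cH:1]1.Brc1ccc([CH:9]=[CH2:5])cc1>>O=C1O[C@H:3]2[CH:6]=[CH:2][C@@H:1]1[CH2:5][C@@H:9]2c1ccc(Br)cc1`. In the left-hand ring, C1 sits next to the carbonyl carbon and C3 is bonded to the ring oxygen, so the ester group flanks both ends of the carbon chain C1, C2, C6, C3. In the alkene, C9 carries the phenyl ring with its bromine, while C5 is a bare methylene end.

Now read across to the product. C1-C5 forms and C3-C9 forms. C1-C2 drops to a single bond, C6-C3 drops to a single bond and C5-C9 drops to a single bond, while C2-C6 rises to a double bond. C1, C5, C9, C3, C6 and C2 now make a six-membered carbon ring, and the ester group spans C1 and C3 as a bridge.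

As drawn, from left to right, this step is a Diels-Alder reaction of a 2-pyrone with an alkene.

The saddle point and the minima on both sides were optimised at B3LYP-D3(BJ)/def2-SVP, and each other level here is a single-point energy on those structures. How high is the saddle point, then, and what does each level make of it? For the energies, unless something else is named, an energy here is an electronic energy at B3LYP-D3(BJ)/def2-SVP in the gas phase, and a barrier is counted from the separated molecules.

In the calculation, the step has a barrier in electronic energy above the separated molecules at B3LYP-D3(BJ)/def2-SVP in the gas phase that comes to 14.6 kcal/mol. The next single point gives a barrier in electronic energy above the separated molecules at PBE0-D3(BJ)/def2-TZVP//B3LYP-D3(BJ)/def2-SVP in the gas phase that comes to 14.2 kcal/mol. The remaining one gives a barrier in electronic energy above the separated molecules at ωB97X-D/def2-TZVP//B3LYP-D3(BJ)/def2-SVP in the gas phase that comes to 21.0 kcal/mol.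

What about the two ends of the step? The computed value for the geometry's own level is a reaction energy in electronic energy between the separate, relaxed molecules of the two sides at B3LYP-D3(BJ)/def2-SVP in the gas phase that comes to -23.4 kcal/mol. Next comes a reaction energy in electronic energy between the separate, relaxed molecules of the two sides at PBE0-D3(BJ)/def2-TZVP//B3LYP-D3(BJ)/def2-SVP in the gas phase that comes to -29.1 kcal/mol. The remaining single point gives a reaction energy in electronic energy between the separate, relaxed molecules of the two sides at ωB97X-D/def2-TZVP//B3LYP-D3(BJ)/def2-SVP in the gas phase that comes to -26.1 kcal/mol.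

How large is each shift of the barrier? Take the levels in the same order. Set against B3LYP-D3(BJ)/def2-SVP, PBE0-D3(BJ)/def2-TZVP//B3LYP-D3(BJ)/def2-SVP moves the barrier, counted from the separated molecules, by 0.4 kcal/mol, which counts as about the same, both in electronic energy in the gas phase. For the remaining level, set against B3LYP-D3(BJ)/def2-SVP, ωB97X-D/def2-TZVP//B3LYP-D3(BJ)/def2-SVP raises the barrier, counted from the separated molecules, by 6.4 kcal/mol, both in electronic energy in the gas phase.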